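One bond has to break in `N#C[C@@H:7]1[C:5](=O)[CH:6]=[C:4]1C1OCCO1>>N#C/[CH:7]=[C:4](/C1OCCO1)[CH:6]=[C:5]=O`: C5-C7. No bond forms. C5-C7 joins the carbonyl carbon C5 to C7, which carries the cyano group, inside the four-membered ring of the reactant. C6 completes that ring and stands in a double bond to C4, which carries the dioxolane ring. Three further bonds change their order: C5-C6 rises to a double bond, C4-C7 rises to a double bond, and C6-C4 drops to a single bond. The product is an open chain with the cyano group on C7 and the dioxolane ring on C4. As drawn, from left to right, this step is an electrocyclic ring opening of a cyclobutenone to a vinylketene.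

The saddle point and the minima on both sides were optimised at B3LYP-D3(BJ)/def2-SVP in the gas phase; every other level in this paragraph is a single point on those geometries. How high is the barrier of this step, what is its reaction energy, and by how much does each number differ from level to level? Unless something else is named, an energy here is an electronic energy at B3LYP-D3(BJ)/def2-SVP in the gas phase, and a barrier is counted from the reactant at its lowest located minimum. The ring opening faces a 21.7 kcal/mol barrier in electronic energy above the reactant at its lowest located minimum at B3LYP-D3(BJ)/def2-SVP in the gas phase. Between the two sides the calculation finds a reaction energy of -14.6 kcal/mol in electronic energy between the separate, relaxed molecules of the two sides at B3LYP-D3(BJ)/def2-SVP in the gas phase.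

The basis set is the first thing to change. With that change the step has a 21.9 kcal/mol barrier in electronic energy above the reactant at its lowest located minimum at B3LYP-D3(BJ)/6-31G(d)//B3LYP-D3(BJ)/def2-SVP in the gas phase. Its two sides are separated by a reaction energy of -13.1 kcal/mol in electronic energy between the separate, relaxed molecules of the two sides at B3LYP-D3(BJ)/6-31G(d)//B3LYP-D3(BJ)/def2-SVP in the gas phase. In electronic energy in the gas phase, the change from B3LYP-D3(BJ)/def2-SVP to B3LYP-D3(BJ)/6-31G(d)//B3LYP-D3(BJ)/def2-SVP moves the barrier, counted from the reactant at its lowest located minimum, by 0.2 kcal/mol, which counts as about the same.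

The next level keeps this basis set and leaves out the dispersion term. Here the step has a 21.9 kcal/mol barrier in electronic energy above the reactant at its lowest located minimum at B3LYP/6-31G(d)//B3LYP-D3(BJ)/def2-SVP in the gas phase. For the two sides there is a reaction energy of -13.0 kcal/mol in electronic energy between the separate, relaxed molecules of the two sides at B3LYP/6-31G(d)//B3LYP-D3(BJ)/def2-SVP in the gas phase. In electronic energy in the gas phase, the change from B3LYP-D3(BJ)/def2-SVP to B3LYP/6-31G(d)//B3LYP-D3(BJ)/def2-SVP moves the barrier, counted from the reactant at its lowest located minimum, by 0.2 kcal/mol, which counts as about the same.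

Another functional comes next, with a basis set of its own. This single point assigns the step a 24.7 kcal/mol barrier in electronic energy above the reactant at its lowest located minimum at M06-2X/6-311+G(d,p)//B3LYP-D3(BJ)/def2-SVP in the gas phase. The two sides stand at a reaction energy of -11.6 kcal/mol in electronic energy between the separate, relaxed molecules of the two sides at M06-2X/6-311+G(d,p)//B3LYP-D3(BJ)/def2-SVP in the gas phase. In electronic energy in the gas phase, the change from B3LYP-D3(BJ)/def2-SVP to M06-2X/6-311+G(d,p)//B3LYP-D3(BJ)/def2-SVP raises the barrier, counted from the reactant at its lowest located minimum, by 3.0 kcal/mol.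

The remaining two levels share a functional and differ in the basis set. With the basis set of the optimisation, the step carries a 24.5 kcal/mol barrier in electronic energy above the reactant at its lowest located minimum at PBE0-D3(BJ)/def2-SVP//B3LYP-D3(BJ)/def2-SVP in the gas phase. The two sides are then linked by a reaction energy of -9.9 kcal/mol in electronic energy between the separate, relaxed molecules of the two sides at PBE0-D3(BJ)/def2-SVP//B3LYP-D3(BJ)/def2-SVP in the gas phase. In electronic energy in the gas phase, the change from B3LYP-D3(BJ)/def2-SVP to PBE0-D3(BJ)/def2-SVP//B3LYP-D3(BJ)/def2-SVP raises the barrier, counted from the reactant at its lowest located minimum, by 2.8 kcal/mol. The final single point assigns the step a 22.7 kcal/mol barrier in electronic energy above the reactant at its lowest located minimum at PBE0-D3(BJ)/def2-TZVP//B3LYP-D3(BJ)/def2-SVP in the gas phase. For its two sides it yields a reaction energy of -11.1 kcal/mol in electronic energy between the separate, relaxed molecules of the two sides at PBE0-D3(BJ)/def2-TZVP//B3LYP-D3(BJ)/def2-SVP in the gas phase. In electronic energy in the gas phase, the change from B3LYP-D3(BJ)/def2-SVP to PBE0-D3(BJ)/def2-TZVP//B3LYP-D3(BJ)/def2-SVP moves the barrier, counted from the reactant at its lowest located minimum, by 1.0 kcal/mol, which counts as about the same.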